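The forecaster saw two drawn reactants, the drawn product and the bonds that change between them; it saw no length, no bond order and no energy. The reactants are `[O:5]=[CH2:8]` and `C=[CH:1][C:2](C)=[CH2:4]`, and the product is the single molecule `C=[C:1]=[C:2](C)[CH2:4][CH2:8][OH:5]`. Read off the drawings, C8-C4 forms and O5-H1 forms, while C1-H1 breaks. C4-C2 drops to a single bond, C2-C1 rises to a double bond, and C8-O5 drops to a single bond. The six reacting atoms C4, C8, O5, H1, C1 and C2 close a ring at the transition state. In the diene, H1 stands on C1, a carbon that carries a double bond to the unlabelled methylene end. In the product, C1 holds two double bonds, and the chain from C4 through C8 carries the hydroxyl group.

The forecaster reasoned that this is an ene-type addition with an unusual hydrogen, one bound to a vinylic carbon. It expected that bond to be strong and therefore costly to give up. The forecaster argued that this bond should overlap poorly with the neighbouring double bond, so that the ring of reacting atoms would need considerable distortion. It reasoned further that the conjugation of the diene would be lost and that an unfavourable cumulated diene would take its place. From these three penalties the forecaster concluded that the barrier should stand well above that of an ordinary addition of this type. The forecaster assumed that such a barrier, paired with a weak driving force, would place the transition state on the product side, and it guessed a late one. The new carbon-carbon bond was expected to be advanced there, which should give the oxygen enough alkoxide-like character to pull off the reluctant hydrogen. The forecaster pictured the hydrogen in mid-transfer and expected it somewhat closer to oxygen than a symmetric position would put it.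

Bond orders (Wiberg, IAO basis) and IAO charges are ours, at B3LYP-D3(BJ)/def2-SVP on the geometries of the RGD1 data set. The saddle point and the energies are that set's own: electronic energies at B3LYP-D3/TZVP in the gas phase, each side as the set optimised it, each molecule on its own. The set assigned the saddle point to this reaction with a trained classifier, and it reports no path followed from it at a DFT level.

The geometry of the ring comes next, beginning with the carbon-carbon contact. The optimised saddle point has C8-C4 at 1.82 Å at the transition state. The forecast of 1.75 Å for C8-C4 was 0.07 Å too short, which counts as a hit. The hydrogen is located by two distances, O5-H1 at 1.37 Å and C1-H1 at 1.26 Å. On the oxygen side of that hydrogen, the forecast of 1.30 Å for O5-H1 was 0.07 Å too short, which counts as a hit. The guess that the hydrogen would lie closer to oxygen does not hold, however: it lies closer to carbon.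

Bond orders tell how much of each bond is present in this one picture. The carbon-carbon contact carries a bond order of 0.64 for C8-C4, and the hydrogen is shared with a bond order of 0.33 for O5-H1 and a bond order of 0.55 for C1-H1. The three bonds that only change their order show a bond order of 1.30 for C4-C2, a bond order of 1.31 for C2-C1 and a bond order of 1.32 for C8-O5. Expressed as shares of the change between reactant and product, C8-C4 has made 64% of its change in bond order, while O5-H1 has made 39% of its change in bond order and C1-H1 has made 42% of its change in bond order. At the transition state, C8-C4 is further along than O5-H1, and C1-H1 and O5-H1 are about equally far along at the transition state. The spread among the changing bonds is condensed into a synchronicity of 0.83 at the transition state. On average the three forming and breaking bonds stand at 48% of their change in bond order at the transition state. As to where the saddle point stands between the two sides, the blind forecast that the transition state would be late does not hold: the transition state is central.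

The energies close the account. Between reactants and product the calculation finds a reaction energy that comes to -2.9 kcal/mol. The back reaction faces a reverse barrier of 36.2 kcal/mol above the product. In the forward direction the computed saddle point gives a barrier above the separate reactants that comes to 33.3 kcal/mol. The blind forecast of 45.0 kcal/mol for the barrier was 11.7 kcal/mol too high.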